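How close must the radical carbon of this substrate come to acrylonitrile, and at what price in energy? The step as drawn is `C(OCC)(=O)[CH:5]N1C=CC(C=C1)C(=O)N/N=C/c1c(cccc1)O.[CH:4](=[CH2:8])C#N>>[CH:4]([CH2:8][C@@H:5](C(=O)OCC)N1C=CC(C(=O)N/N=C/c2c(cccc2)O)C=C1)C#N`. The drawing shows an attack of a carbon radical on an alkene that carries an acceptor group.

The radical centre of the substrate is C5, which carries one hydrogen, the ester group and the nitrogen of a six-membered ring. The side chain with its hydroxyphenyl group is attached to the ring carbon opposite that nitrogen. In the acrylonitrile, C4 bears the cyano group and C8 is the methylene carbon. One bond forms, C5-C8, and C8-C4 turns into a single bond. In the product, the radical centre is C4, next to the cyano group.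

The drawing leaves several questions open. How long is the new bond at the saddle point, and what length does C8-C4 have there? How high does the barrier lie, and where does the step finish?

The computation gives C5-C8 measuring 2.12 Å in the transition structure, beside C8-C4 at 1.37 Å at the saddle. The alkene bond appears as C8-C4 at 1.33 Å at the path's reactant end, against C8-C4 at 1.49 Å at the product end of the path. The new bond stands as C5-C8 at 1.55 Å at the product end of the path.

Now the energies. For these, values are gas-phase free energy (low modes treated after Grimme, 1 atm and 298 K), measured from the complex of both partners. The source of both energies and geometries is the neural network potential OrbMol v2. The calculation gives the step an 11.3 kcal/mol barrier. Its overall balance is a -8.3 kcal/mol reaction energy, between the path's two minima. One arrangement and conformer of the partners was followed, and a lower one is not ruled out. The potential imitates ωB97M-V with def2-TZVPD.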